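Start with what sits on the reacting atoms in `COC(=O)[CH:8]=[N+:1]=[N-:5].Fc1ccc(C[C:4]#[CH:2])cc1>>COC(=O)[C@H:8]1[N:1]=[N:5][CH:2]=[C:4]1Cc1ccc(F)cc1`. C8 carries the ester group and one hydrogen, and N1 joins it to N5. On the other partner, C2 is the alkyne end with its hydrogen, while C4 bears the methylene of the benzyl arm with its fluorinated ring. The step drawn here, read from left to right, is a 1,3-dipolar cycloaddition of a diazo compound to an alkyne. What must change? C8-C4 forms and N5-C2 forms, and a ring of five atoms closes.

What could you foresee from this? The forecaster reasoned that the ester group would pull electron density from C8. The forecaster expected that pull to make the dipole somewhat less reactive than an alkyl diazo compound. The forecaster judged the alkyne to be essentially unactivated, so it expected no strong electronic matching with either end of the dipole. The forecaster expected the benzyl arm beside C4 to raise the barrier a little. The forecaster reasoned that two new sigma bonds would replace two pi components, and it expected a strongly downhill step.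

So how high is the climb? The setting, unless another is named: electronic energy, ωB97M-V/def2-TZVP//B3LYP-D3(BJ)/def2-SVP, the gas phase, with a barrier measured from the separated molecules. The calculation places the saddle point at a 17.3 kcal/mol barrier at ωB97M-V/def2-TZVP//B3LYP-D3(BJ)/def2-SVP in the gas phase, in electronic energy, above the separated molecules. The blind forecast of 19.0 kcal/mol for the barrier in electronic energy above the separated molecules at ωB97M-V/def2-TZVP//B3LYP-D3(BJ)/def2-SVP in the gas phase turned out 1.7 kcal/mol too high, which counts as a hit.

What becomes of that number when you change the kind of energy? Zero-point energy is the vibrational energy that a molecule keeps even at absolute zero. Counting it, you reach an 18.5 kcal/mol barrier at ωB97M-V/def2-TZVP//B3LYP-D3(BJ)/def2-SVP in the gas phase, in electronic energy with zero-point energy, above the separated molecules. Next comes an 18.0 kcal/mol barrier at ωB97M-V/def2-TZVP//B3LYP-D3(BJ)/def2-SVP in the gas phase, in enthalpy, above the separated molecules. The barrier, counted from the separated molecules, moves by 0.7 kcal/mol when enthalpy takes the place of electronic energy at B3LYP-D3(BJ)/def2-SVP in the gas phase: the two values count as about the same. Free energy is the next stop, with a 32.2 kcal/mol barrier at ωB97M-V/def2-TZVP//B3LYP-D3(BJ)/def2-SVP in the gas phase, in free energy (harmonic, 1 atm), above the separated molecules. The barrier, counted from the separated molecules, rises by 14.9 kcal/mol when free energy (harmonic, 1 atm) takes the place of electronic energy at B3LYP-D3(BJ)/def2-SVP in the gas phase. Treat the low modes differently and you find a 33.0 kcal/mol barrier at ωB97M-V/def2-TZVP//B3LYP-D3(BJ)/def2-SVP in the gas phase, in free energy (low modes after Grimme, 1 atm), above the separated molecules. Move to the other standard state and you read a 30.3 kcal/mol barrier at ωB97M-V/def2-TZVP//B3LYP-D3(BJ)/def2-SVP in the gas phase, in free energy (harmonic, 1 M), above the separated molecules. With both changes in place, the figure is a 31.1 kcal/mol barrier at ωB97M-V/def2-TZVP//B3LYP-D3(BJ)/def2-SVP in the gas phase, in free energy (low modes after Grimme, 1 M), above the separated molecules.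

Now, what about the method? With the saddle point and the minima on both sides kept as optimised at B3LYP-D3(BJ)/def2-SVP, the barrier in electronic energy above the separated molecules in the gas phase comes to 11.9 kcal/mol at B3LYP-D3(BJ)/def2-SVP, 10.3 kcal/mol at B3LYP-D3(BJ)/6-31G(d), 14.6 kcal/mol at M06-2X/6-31G(d) and 17.3 kcal/mol at ωB97M-V/def2-TZVP. From B3LYP-D3(BJ)/def2-SVP to B3LYP-D3(BJ)/6-31G(d)//B3LYP-D3(BJ)/def2-SVP the barrier, counted from the separated molecules, falls by 1.6 kcal/mol; both barriers are in electronic energy in the gas phase. Meanwhile, from B3LYP-D3(BJ)/def2-SVP to M06-2X/6-31G(d)//B3LYP-D3(BJ)/def2-SVP the barrier, counted from the separated molecules, rises by 2.7 kcal/mol; both barriers are in electronic energy in the gas phase.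

And what happens once a continuum surrounds the molecules? The barrier, counted from the separated molecules, rises by 2.0 kcal/mol on the way from the gas phase into a conductor-like polarizable continuum model of toluene, at B3LYP-D3(BJ)/def2-SVP, in electronic energy, and the barrier, counted from the separated molecules, rises by 2.0 kcal/mol on the way from the gas phase into the SMD (solvation model based on density) continuum model of toluene, at B3LYP-D3(BJ)/def2-SVP, in electronic energy. The barrier, counted from the separated molecules, rises by 3.7 kcal/mol on the way from the gas phase into a conductor-like polarizable continuum model of acetonitrile, at B3LYP-D3(BJ)/def2-SVP, in electronic energy, and the barrier, counted from the separated molecules, rises by 3.3 kcal/mol on the way from the gas phase into the SMD (solvation model based on density) continuum model of acetonitrile, at B3LYP-D3(BJ)/def2-SVP, in electronic energy.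

Where does the step lead? The path closes with a -41.5 kcal/mol reaction energy at ωB97M-V/def2-TZVP//B3LYP-D3(BJ)/def2-SVP in the gas phase, in electronic energy, between the minima at the two ends of the path. It also carries a -38.1 kcal/mol reaction energy at B3LYP-D3(BJ)/def2-SVP in the gas phase, in electronic energy, between the minima at the two ends of the path. The step shows a -50.4 kcal/mol reaction energy at ωB97M-V/def2-TZVP//B3LYP-D3(BJ)/def2-SVP in the gas phase, in electronic energy, between the separate, relaxed molecules of the two sides. The blind forecast of -46.0 kcal/mol for the reaction energy in electronic energy between the separate, relaxed molecules of the two sides at ωB97M-V/def2-TZVP//B3LYP-D3(BJ)/def2-SVP in the gas phase turned out 4.4 kcal/mol too high.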